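The question is to follow the reaction `COC[N:3]=[N+:4]=[N-:7].c1coc([C:6]#[CH:2])c1>>COC[n:3]1[n:4][n:7][c:6](-c2ccco2)[cH:2]1` along its path from the reactant end to the product end, and to state where the transition state lies and how high the barrier stands.

The answer begins with the drawn structures. The azide `COC[N:3]=[N+:4]=[N-:7]` is a chain of three nitrogens, N3, N4 and N7, with N4 in the middle, bonded to both of the others. N3 carries the methoxymethyl group, joined through its methylene carbon, which is bonded to the ether oxygen. N4 bears the formal positive charge and N7, the open end of the chain, the formal negative charge. The alkyne `[CH:2]#[C:6]c1ccco1` has its triple bond between C2 and C6. C2 is the terminal carbon and carries a hydrogen; C6 carries the furan ring, joined through the ring carbon next to the oxygen.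

In the product `COC[n:3]1[cH:2][c:6](-c2ccco2)[n:7][n:4]1` the methoxymethyl group stands on N3 and the furan ring on C6. Two bonds form, N3-C2 and N7-C6: the substituted end of the azide meets the hydrogen-bearing carbon, and the open end meets the furan-bearing carbon. Neither N4 nor any atom of the furan ring takes a new bond. The product holds a new five-membered ring of three nitrogens and two carbons. Around it the atoms run N3, N4, N7, C6, C2 and back to N3. The step drawn here, read from left to right, is a 1,3-dipolar cycloaddition of an azide to an alkyne.

Numbers along the path need a convention. Here the level is B3LYP-D3(BJ)/def2-SVP in the gas phase, energies are told in electronic energy and a barrier is measured from the complex of the two partners, save where something else is named. By bond order is meant the Wiberg bond order in the IAO basis.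

The atoms to watch are the pairs N3 and C2, and N7 and C6. At 2% of the stretch of the path in which the bonds change, the electronic energy at B3LYP-D3(BJ)/def2-SVP in the gas phase is 12.0 kcal/mol above the complex of the two partners, with N3-C2 at 2.43 Å (bond order 0.08), N7-C6 at 2.61 Å (0.06).

Where does the transition state lie? The transition state comes at 30% of the stretch of the path in which the bonds change. Judged by how far the bond changes have come at the transition state, 22% on average (under 40% early, over 60% late), the transition state is early; the per cent of the stretch says where it lies on the way, which is another measure.

How high is the barrier? The climb comes out as a barrier that comes to 17.5 kcal/mol in electronic energy above the complex of the two partners at B3LYP-D3(BJ)/def2-SVP in the gas phase, set beside a barrier that comes to 21.6 kcal/mol in electronic energy above the complex of the two partners at ωB97M-V/def2-TZVP//B3LYP-D3(BJ)/def2-SVP in the gas phase. The path runs in one stage.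

The next look goes back to N3-C2 and N7-C6, the two new bonds. At 75% of the stretch of the path in which the bonds change, the electronic energy at B3LYP-D3(BJ)/def2-SVP in the gas phase is 19.7 kcal/mol below the complex of the two partners, with N3-C2 at 1.63 Å (bond order 0.94), N7-C6 at 1.74 Å (0.90).

The point at 75% of that stretch is not the path's end: its energy stands 49.1 kcal/mol above the minimum at the product end of the path. The whole step has a reaction energy of -68.8 kcal/mol in electronic energy between the minima at the two ends of the path at B3LYP-D3(BJ)/def2-SVP in the gas phase.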